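`[Pd+:4](<-[P:1](C1CCCCC1)(C1CCCCC1)C1CCCCC1)([c:6]1c(C2=CC[C@@]3(C)[C@H](CC[C@@H]3O)C2)cc(F)c(c1F)O)<-[OH:5][B-:3]([c:2]1cccs1)(O)O`

The bond that forms and the bond that breaks share the thiophene carbon C2 in this step: `[Pd+:4](<-[P:1](C1CCCCC1)(C1CCCCC1)C1CCCCC1)([c:6]1c(C2=CC[C@@]3(C)[C@H](CC[C@@H]3O)C2)cc(F)c(c1F)O)<-[OH:5][B-:3]([c:2]1cccs1)(O)O>>[Pd:4]([c:6]1c(C2=CC[C@@]3(C)[C@@H](C2)CC[C@@H]3O)cc(F)c(c1F)O)([c:2]1sccc1)(<-[P:1](C1CCCCC1)(C1CCCCC1)C1CCCCC1)<-[OH:5][B:3](O)O`. The step is the transmetalation of an aryl boronate to palladium. C2 leaves B3 for Pd4. Pd4 carries tricyclohexylphosphine through P1. The same metal holds a phenol ring through C6 and the boronate through its oxygen O5, while B3 bears two hydroxyl groups and the thiophene ring. The phenol ring carries two fluorine atoms and, next to C6, a fused pair of rings: a six-membered ring with one carbon-carbon double bond and a five-membered ring with a hydroxyl group and a methyl group at the ring junction. A neural network potential named OrbMol v2 yielded coordinates and energies. Does the thiophene carbon reach the metal before the transfer begins? C2 already touches Pd4 at the start, though the drawing shows no bond between the two. Pd4-C2 goes from 2.33 Å through 2.13 Å at the top to 2.02 Å. How far has boron let go at the top, and what becomes of its geometry? C2-B3 goes from 1.65 Å at the outset to 1.95 Å at the top. The sum of the three oxygen-boron-oxygen angles at B3 goes from 330° at the outset to 340° at the top and to 360° at the finish. Which groups stand opposite each other on the metal? Around Pd4, C2 faces P1 and O5 faces C6 at the top. At the outset the angle C6-Pd4-O5 is 174°, at the top 169°, at the finish 168°. At the outset Pd4-O5 is 2.13 Å, at the top 2.13 Å. At the top Pd4-C6 reads 2.02 Å; it is 2.02 Å at the outset and 2.00 Å at the finish. At the outset Pd4-P1 is 2.29 Å, at the top 2.34 Å, at the finish 2.43 Å. The potential was trained to match ωB97M-V/def2-TZVPD. What does the passage over the top cost? The zero is the first minimum, with gas-phase electronic energy, save where noted. The step requires a barrier of 8.2 kcal/mol in electronic energy. The path began from a single starting conformer. The same top carries a barrier of 7.6 kcal/mol in free energy at 298 K, Grimme's treatment of low modes. The end lies 8.5 kcal/mol below the start in electronic energy. The free energy of the step at 298 K comes to -9.5 kcal/mol. The finish is separated from the top by a barrier of 16.7 kcal/mol in electronic energy for the way back. No further arrangement of the groups round palladium was computed.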